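Start with the drawing: `CC(=O)[N-:8]/[N+:6](C)=[N:5]/C.COC[C:7]#[CH:4]>>COC[C:7]1=[CH:4][N:8](C(C)=O)[N:6](C)[N:5]1C`. In the nitrogen partner `CC(=O)[N-:8]/[N+:6](C)=[N:5]/C`, an acetyl group sits on N8 and methyl groups sit on N6 and N5. As drawn, N8 has the formal negative charge and N6 the formal positive one. The alkyne `[CH:4]#[C:7]COC` has a hydrogen on C4 and its methoxymethyl group on C7. Two bonds form, N5-C7 and N8-C4. The product `COCC1=CN(C(C)=O)N(C)N1C` has a five-membered ring.

The second member keeps the nitrogen partner and swaps the alkyne for `[CH:4]#[C:7]C1OCCO1`. Its 1,3-dioxolan-2-yl group stands on C7 in the same place. The change therefore sits directly on an atom that gains a bond, the carbon that N5 joins. The carbon attached to C7 carries one oxygen in the methoxymethyl member and two in the 1,3-dioxolan-2-yl member.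

The forecaster reasoned that neither group would conjugate with the triple bond, so both should act through induction. It expected the carbon with two oxygens to pull harder on the alkyne. It reasoned that the anionic N8 would make the nitrogen partner the electron-rich one. A lowered acceptor level on the alkyne should then help that partner's filled orbital. It thought any penalty from the ring near C7 would be small, since the ring could rotate. It assumed both complexes at the reactant end would be bound to a similar degree. The forecaster expected the 1,3-dioxolan-2-yl member to have the lower barrier by a small margin.

Energies from here on: unless something else is named, an energy here is an electronic energy at ωB97M-V/def2-TZVP on geometries from B3LYP-D3(BJ)/def2-SVP in the gas phase and a barrier is counted from the complex of the two partners. On the order of the pair, the blind forecast that the 1,3-dioxolan-2-yl member would have the lower barrier holds: the barrier in electronic energy above the complex of the two partners at ωB97M-V/def2-TZVP//B3LYP-D3(BJ)/def2-SVP in the gas phase for the 1,3-dioxolan-2-yl member, 20.0 kcal/mol, is lower than that for the methoxymethyl member, 21.4 kcal/mol. The blind forecast of 1.3 kcal/mol for the gap by which the 1,3-dioxolan-2-yl member would lie below the other, both barriers taken in electronic energy above the complex of the two partners at ωB97M-V/def2-TZVP//B3LYP-D3(BJ)/def2-SVP in the gas phase, came out 0.1 kcal/mol too small, which counts as a hit. In the calculation, the barrier in electronic energy above the complex of the two partners at ωB97M-V/def2-TZVP//B3LYP-D3(BJ)/def2-SVP in the gas phase of the 1,3-dioxolan-2-yl member lies 1.4 kcal/mol below that of the methoxymethyl member.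

Now the two transition states, with one convention noted for later reading: charges are IAO charges and bond orders are Wiberg bond orders in the IAO basis, at B3LYP-D3(BJ)/def2-SVP. The bond at the changed atom is N5-C7, and N8-C4 is the next one to ask about. N5-C7 at the transition state of the methoxymethyl member, 2.24 Å, is longer than N8-C4, 2.08 Å. For the second member, N8-C4 at the transition state of the 1,3-dioxolan-2-yl member, 2.06 Å, is shorter than N5-C7, 2.24 Å. The two members are about the same in the N5-C7 distance, the N8-C4 distance, the charge on N5, the charge on N8 and the charge on C4, all at the transition state. At the changed atom itself, the calculation has -0.07 e on C7 at the transition state of the methoxymethyl member, beside -0.09 e on C7 at the transition state of the 1,3-dioxolan-2-yl member. On position along the path, the transition state is early in both members.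

Then the far end of the step: the reaction energy in electronic energy between the minima at the two ends of the path at ωB97M-V/def2-TZVP//B3LYP-D3(BJ)/def2-SVP in the gas phase for the 1,3-dioxolan-2-yl member, -50.1 kcal/mol, is lower than that for the methoxymethyl member, -47.5 kcal/mol.

One more look at the barriers. The methoxymethyl member also has a barrier for the methoxymethyl member of 16.5 kcal/mol in electronic energy above the complex of the two partners at B3LYP-D3(BJ)/def2-SVP in the gas phase. The 1,3-dioxolan-2-yl member has a barrier for the 1,3-dioxolan-2-yl member of 15.5 kcal/mol in electronic energy above the complex of the two partners at B3LYP-D3(BJ)/def2-SVP in the gas phase.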